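Question: for the step `[H]/N=[N:9]/[CH:7](C)C.N[CH:3]=[O:8]>>[H]/N=[N:9]\[CH:3](N)[O:8][CH:7](C)C`, what would somebody who sees only the structures say about the barrier, the two new bonds and the look of the transition state, and what does the calculation give?

The forecaster could see the two reactants, `[H]/N=[N:9]/[CH:7](C)C` and `N[CH:3]=[O:8]`, the one product `[H]/N=[N:9]\[CH:3](N)[O:8][CH:7](C)C`, and the list of bonds that change. It could see no length, no bond order and no energy. As drawn, N9-C3 forms, C7-O8 forms and C7-N9 breaks. The reacting atoms C7, N9, C3 and O8 make a ring of four atoms at the transition state.

The forecaster reasoned that an exchange of a single bond with a double bond through four centres has no favourable orbital arrangement. It expected the migrating carbon to be forced into a nearly five-coordinate or cation-like situation. The forecaster judged the carbonyl carbon a poor electrophile because the amino group donates into it. Some relief was expected from positive charge on the secondary carbon and negative charge on the diazenyl fragment. A very high barrier was expected all the same.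

On the geometry, the forecaster pictured C7 as loosely bound between N9 and O8, so that the C7-O8 distance should be long. It reasoned that the lone pair on N9 would attack C3, so that N9-C3 should be considerably advanced and close to a bond. The forecaster thought the product should lie above the reactants and C7-N9 should be strongly stretched. From these points it concluded that the transition state would be late.

The RGD1 data set gives the saddle point and the energies: electronic energies at B3LYP-D3/TZVP in the gas phase, each side as the set optimised it, each molecule on its own. Ours, on the set's geometries, are the bond orders (Wiberg, IAO basis) and the IAO charges, at B3LYP-D3(BJ)/def2-SVP. The set assigned the saddle point to this reaction with a trained classifier, and it reports no path followed from it at a DFT level.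

The geometry comes before the energies. The optimised saddle point has N9-C3 measuring 1.62 Å at the transition state. For this bond, the forecast of 1.60 Å for N9-C3 came out 0.02 Å too short, which counts as a hit. The second new bond appears with C7-O8 measuring 2.28 Å, beside C7-N9 measuring 2.28 Å. The forecast of 2.05 Å for C7-O8 came out 0.23 Å too short.

The bond orders belong to the same picture. The analysis assigns an N9-C3 bond order of 0.73, a C7-O8 bond order of 0.33 and a C7-N9 bond order of 0.30. The carbonyl bond stands with a C3-O8 bond order of 1.22. As shares of the whole change: N9-C3 has made 77% of its change in bond order, and C7-O8 has made 35% of its change in bond order. For the breaking bond, C7-N9 has made 69% of its change in bond order. On average the three forming and breaking bonds stand at 60% of their change in bond order. As to where the saddle point lies between the two sides, the blind forecast that the transition state would be late holds: the saddle point is late.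

Now the energies. Between the two sides the calculation finds a reaction energy of 7.7 kcal/mol. For the way back there is a reverse barrier above the product that comes to 52.9 kcal/mol. In the forward direction the saddle point means a 60.6 kcal/mol barrier above the separate reactants. On this height, the blind forecast of 80.0 kcal/mol for the barrier came out 19.4 kcal/mol too high. A second calculation, at the more reliable ωB97M-V/def2-TZVP//B3LYP-D3(BJ)/def2-SVP and with each molecule at its lowest located minimum, gives this step a forward barrier of 68.6 kcal/mol.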